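`COC(=O)C[N+:7](=[CH2:6])[O-:4].CO[CH:8]=[CH2:1]>>COC(=O)C[N:7]1[CH2:6][C@@H:8](OC)[CH2:1][O:4]1`

`COC(=O)C[N+:7](=[CH2:6])[O-:4].FC(F)(F)[CH:8]=[CH2:1]>>COC(=O)C[N:7]1[CH2:6][C@H:8](C(F)(F)F)[CH2:1][O:4]1`

The pair shown is made of two reactions of a single class: each time, from left to right as drawn, a 1,3-dipolar cycloaddition of a nitrone to an alkene.

The methoxy member and the trifluoromethyl member share one left-hand molecule, the nitrone: C6 is a methylene carbon joined by a double bond to N7, N7 carries a formal positive charge, and O4, bonded to N7, carries a formal negative one; an ester group is attached to N7 through a methylene carbon. Beside the nitrone stands an alkene, with the terminal methylene carbon C1 doubly bonded to C8. The right-hand side of each reaction is one molecule with no formal charges, built around a ring of five atoms: N7, C6, C8, C1 and O4, in that order. This right-hand side has two bonds that the left-hand side has not: C6-C8 and O4-C1. C6-N7 drops to a single bond, and C8-C1 drops to a single bond. The members differ in the group on C8: a methoxy group, bonded through its oxygen, in the methoxy member; a trifluoromethyl group, bonded through its carbon, in the trifluoromethyl member. On the left-hand side this group sits on an alkene carbon whose bonds change; on the right-hand side it sits on that same atom, now a ring carbon bonded to C6 and C1.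

Lower means more negative or less positive, and a lower member is named only where the two differ by more than 1.0 kcal/mol; what is compared throughout is the electronic reaction energy in the gas phase; both reaction energies are defined alike: the difference between the separate, relaxed molecules of the two sides, with the left-hand side subtracted; the same structures, those optimised at B3LYP-D3(BJ)/def2-SVP, are used at both levels. Taken at M06-2X/def2-TZVP, the reaction energy is -31.7 kcal/mol in the methoxy member's case and -38.5 kcal/mol in the trifluoromethyl member's, so that the trifluoromethyl member lies 6.8 kcal/mol lower. The methoxy member has a reaction energy of -32.9 kcal/mol at ωB97M-V/def2-TZVP, the trifluoromethyl member one of -38.9 kcal/mol; the trifluoromethyl member's reaction energy is the lower of the two, by 6.0 kcal/mol. Subtracting the methoxy member's reaction energy from the trifluoromethyl member's gives the energy of a formal exchange: the trifluoromethyl member's reaction forwards, the methoxy member's backwards. The methoxy member's reaction energy shifts by -1.2 kcal/mol between M06-2X/def2-TZVP and ωB97M-V/def2-TZVP; the trifluoromethyl member's shifts by -0.4 kcal/mol; that takes the difference from -6.8 kcal/mol to -6.0 kcal/mol: a change of 0.8 kcal/mol. For 534 counted pairs from 643 reactions of the class, the median sizes are 1.7 kcal/mol for the shift of a reaction energy and 0.3 kcal/mol for the change of a difference; in eight pairs out of ten the change stays at 0.6 kcal/mol or less; for the 381 pairs that can be ranked at M06-2X/def2-TZVP, the ranking at ωB97M-V/def2-TZVP is the same in 357, reversed in none and too close to call in 24; this pair was itself counted for the class. If a pair is a new one of this class, estimate the difference at ωB97M-V/def2-TZVP by the one at M06-2X/def2-TZVP; eight times out of ten the two lie within 0.6 kcal/mol; in 357 of the 381 ranked pairs the lower member stays the same; a difference changes by 0.3 kcal/mol in the median, a reaction energy on its own shifts by 1.7 kcal/mol: at least twice as much; whether either level is right in itself, these counts do not say. This pair: a change of 0.8 kcal/mol in the difference, outside the 0.6 kcal/mol that covers eight pairs in ten; the trifluoromethyl member stays the lower member, at M06-2X/def2-TZVP and at ωB97M-V/def2-TZVP.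

How often such an estimate holds was counted on some computed cases of the class; for further cases it may hold less often.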